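The bonds to be made and broken are read off `c1(OC)cc(ccc1O)/[CH:5]=[CH:8]/C(O[C@H]1CC(=CC[C@@]2([C@@H]1[C@](C(C)C)(CC2)O)C)C)=O.[cH:6]1[cH:3]o[cH:7][cH:2]1>>CC(C)[C@]1([C@@H]2[C@H](CC(=CC[C@]2(CC1)C)C)OC(=O)[C@@H:8]1[C@@H:5](c2ccc(c(c2)OC)O)[C@H:3]2O[C@@H:7]1[CH:2]=[CH:6]2)O`.

C5-C3 and C8-C7 form, and no bond breaks outright. C5-C8 drops to a single bond, C3-C6 and C2-C7 each drop to a single bond, and C6-C2 turns into a double bond.

The reaction is a Diels-Alder reaction.

Which groups sit on the reacting atoms? C5 carries a benzene ring with hydroxy and methoxy groups, and C8 carries the carbonyl carbon of the ester group. Beyond the ester oxygen lies a fused ring system with a further carbon-carbon double bond, a hydroxy group and an isopropyl group, none of them on a reacting atom. C3 and C7 are the two furan carbons bonded to the ring oxygen, and besides that each bears only hydrogen. In the product this oxygen bridges C3 and C7.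

How high does the barrier lie, and where does the step finish?

OrbMol v2 (a neural network potential) produced the coordinates and energies. The potential imitates ωB97M-V with def2-TZVPD. A small network trained on similar steps at the potential's target DFT level corrected geometries and energies alike. Barriers are counted from the separated molecules, as gas-phase electronic energy.

The furan ends are alike, and the alkene ends carry different groups. Do the two new bonds have the same length at the saddle point? C8-C7 in the transition state, 2.16 Å, is longer than C5-C3, 2.03 Å.

How far has each bond changed in that structure? Here GFN2-xTB yielded both the charges and the Wiberg bond orders. The new bonds show C5-C3 with a bond order of 0.42 at the saddle point and C8-C7 with a bond order of 0.34. The alkene carbons show C5-C8 with a bond order of 1.37. The furan ring shows C3-C6 with a bond order of 1.29, C6-C2 with a bond order of 1.56 and C2-C7 with a bond order of 1.31.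

Does charge pass between the partners, and in which direction? The furan has given up electron density at the transition state, and the substrate has taken up electron density at the transition state.

The calculation gives this step a 19.4 kcal/mol barrier. The computed balance of the whole step is a -11.6 kcal/mol reaction energy between the separated, relaxed molecules of both sides. One initial conformer stands behind the barrier. The carbonyl group on the alkene lies under the diene (endo), and the other approach is not told here.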